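Look at `C/[N+:5]([CH2-:6])=[CH:3]\C#N.C[C:2](C)=[CH2:1]>>C[N:5]1[CH2:6][CH2:1][C:2](C)(C)[C@@H:3]1C#N` and ask which bonds have to be made and broken, label by label. The step drawn here, read from left to right, is a 1,3-dipolar cycloaddition of an azomethine ylide to an alkene. Two bonds form, C3-C2 and C6-C1. None breaks. C2-C1 and C3-N5 each drop to a single bond. What do you have on the left? Two molecules. One of them, `[CH2-:6]/[N+:5](C)=[CH:3]/C#N`, is the ylide, a chain of three atoms: C6, N5 and C3. Its middle atom, N5, carries the formal positive charge and a methyl group. C6, at one end, is a methylene carbon with the formal negative charge, joined to N5 by a single bond as drawn. C3, at the other end, is joined to N5 by a double bond and bears one hydrogen and the cyano group. The other molecule, `[CH2:1]=[C:2](C)C`, is the alkene, with its double bond between C1 and C2. What sits on those two carbons? C1 is a methylene end with two hydrogens; C2 carries two methyl groups and no hydrogen. Which end of the alkene meets which end of the ylide? The labels tell you: C2 pairs with C3, the carbon with the cyano group, and C1 pairs with C6, the methylene end of the ylide. And what is new in the product, `C[N:5]1[CH2:6][CH2:1][C:2](C)(C)[C@@H:3]1C#N`? A saturated five-membered ring made of N5, C6, C1, C2 and C3, with no formal charge left on any atom. C2 is now a quaternary carbon with its two methyl groups, C3 is a stereocentre with its hydrogen and cyano group, drawn in one configuration, and N5 is a neutral amine nitrogen with its methyl group. Both barriers are electronic energies in the gas phase, counted from the complex of the two partners, on geometries from B3LYP-D3(BJ)/def2-SVP. The two molecules first bind to a complex that lies 0.8 kcal/mol below them at B3LYP/def2-SVP; from the separated molecules the saddle point stands at 9.9 kcal/mol: the barriers here count from the complex, where the climb starts. Keep basis-set superposition in mind: with a double-zeta basis, partners that sit close use each other's basis functions, so the complex and the saddle point both come out a few kcal/mol too low relative to the separated molecules. This step's barrier reads 10.7 kcal/mol at B3LYP/def2-SVP and 7.5 kcal/mol at B3LYP-D3(BJ)/def2-SVP, a move by -3.2 kcal/mol. That move has a median of -2.1 kcal/mol in its class (308 steps computed alike) and runs from -3.2 kcal/mol to -1.3 kcal/mol in eight of ten: this step lies at the lower edge of that span. In eight of ten or more of these steps the class's median, added to the barrier at B3LYP/def2-SVP, gave the barrier at B3LYP-D3(BJ)/def2-SVP to within 1.1 kcal/mol: on a next step of the class computed alike allow for that much. For this step the sum is 8.6 kcal/mol and the barrier at B3LYP-D3(BJ)/def2-SVP 7.5 kcal/mol: 1.1 kcal/mol apart, within the allowance; with nothing added the two barriers lie 3.2 kcal/mol apart; this step is one of the 308 steps counted.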